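`C[S@@:3]([CH2:9][CH3:8])=[N:6]S(=O)(=O)c1cccc(Cl)c1`

In the reactant as drawn, sulfur S3 carries three groups: a methyl group, an ethyl group bound through its methylene carbon C9, and the nitrogen N6, to which S3 is drawn with a double bond. The other substituent on N6 is an arylsulfonyl group, whose benzene ring has a chlorine meta to the sulfonyl sulfur. The methyl end of the ethyl group is C8, and H8 is one of its three hydrogens: `C[S@@:3]([CH2:9][CH3:8])=[N:6]S(=O)(=O)c1cccc(Cl)c1>>[CH2:8]=[CH2:9].C[S:3][NH:6]S(=O)(=O)c1cccc(Cl)c1`. The step drawn here, read from left to right, is a syn elimination of a sulfilimine over five centres, the nitrogen taking the beta hydrogen, giving an alkene and a sulfenamide.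

The reactant is drawn as one neutral molecule with no formal charges, and S3 has a defined configuration among its three different groups. On the right of the arrow stand two molecules. H8-C8 breaks, and H8 passes from C8 to N6. H8-N6 forms on a nitrogen that bears no hydrogen in the reactant. C9-S3 breaks, which detaches the two-carbon unit from sulfur. C8-C9 rises to a double bond, and the detached unit is ethene, with C8 and C9 each a methylene carbon. The other product is the sulfenamide. Its sulfur S3 has two substituents, the methyl group and N6, and the stereocentre drawn in the reactant is absent. The sulfur-nitrogen bond, double in the reactant, is drawn single in this product. N6 there has three single bonds: to S3, to the former H8 and to the sulfonyl sulfur.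

Barriers are told in electronic energy, at B3LYP-D3(BJ)/def2-SVP; the geometries are those optimised in the gas phase, and a solvent model enters by single-point energies on them; each barrier stands above the reactant at its lowest located minimum. The barrier of this step is 23.0 kcal/mol in the gas phase, 25.5 kcal/mol in a conductor-like polarizable continuum model of toluene; the shift with the change of medium is +2.5 kcal/mol. Among the steps counted for the class, 75 in all, the shift of the barrier has +1.7 kcal/mol as its median and +0.7 kcal/mol to +2.5 kcal/mol as the span of eight in ten; this step belongs to those counted and lies at the upper edge of that span. Should a further step of the class come up, the estimate of the barrier in the conductor-like model of toluene is the value in the gas phase plus 1.7 kcal/mol, in most cases within 1.0 kcal/mol, the farthest that the span runs from its median; that margin is on the change of medium alone; at 1.0 kcal/mol the margin is over half of the median's 1.7 kcal/mol: the rule says which way the barrier shifts rather than how far. This step's barrier by the rule is 23.0 kcal/mol plus 1.7 kcal/mol, which is 24.7 kcal/mol, and the calculation in the conductor-like model of toluene has 25.5 kcal/mol; the two lie 0.8 kcal/mol apart, inside the margin; without the 1.7 kcal/mol of the rule the gap is 2.5 kcal/mol.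

How often such an estimate holds was counted on some computed cases of the class; for further cases it may hold less often.

With the geometries unchanged, a better level, ωB97M-V/def2-TZVP, gives this step a gas-phase barrier of 34.6 kcal/mol.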